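Let us read the board from left to right. `C[C:4](=[CH2:2])[O:6][CH2:5][C:7]#[C:3]C1OCCO1>>C[C:4]([CH2:2][C:3](C1OCCO1)=[C:7]=[CH2:5])=[O:6]`

In the reactant, C4 carries a methyl group and is double-bonded to the methylene end C2; its third neighbour is O6. From O6 a single bond runs to the methylene carbon C5, and C5 is joined to C7, one end of the triple bond C7-C3. C3 is the alkyne carbon that carries a five-membered ring with two oxygens in it, attached through the ring carbon that stands between those oxygens.

The step drawn here, read from left to right, is a propargyl Claisen-type [3,3]-sigmatropic rearrangement to an allene.

What must happen can be read from the two drawings. One new bond, C2-C3, forms, and O6-C5 breaks. In the drawn product C4-O6 rises to a double bond, so C4 has become a ketone carbon that still holds its methyl group. C2-C4 drops to a single bond. C5-C7 rises to a double bond, and C7-C3, drawn triple on the left, is drawn double on the right, which leaves C7 as the central carbon of an allene with C5 as its methylene end. The ring with the two oxygens stays on C3. In the transition state C2, C4, O6, C5, C7 and C3 form a ring of six atoms.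

What the drawings leave open lies along the path, so we follow it from the reactant end. For the numbers on that path, unless something else is named, an energy here is an electronic energy at B3LYP-D3(BJ)/def2-SVP in the gas phase and a barrier is counted from the minimum at the reactant end of the path. As for the bonds, charges are IAO charges and bond orders are Wiberg bond orders in the IAO basis.

We keep our eyes on two pairs of atoms, C2 with C3 and O6 with C5. At 3% of the stretch of the path in which the bonds change, the electronic energy at B3LYP-D3(BJ)/def2-SVP in the gas phase is 14.1 kcal/mol above the minimum at the reactant end of the path, with C2-C3 at 2.62 Å (bond order 0.05), O6-C5 at 1.46 Å (0.89).

Where does the transition state lie? The transition state is reached at 42% of the stretch of the path in which the bonds change. Judged by how far the bond changes have come at the transition state, 37% on average (under 40% early, over 60% late), the transition state is early; the per cent of the stretch says where it lies on the way, which is another measure. The climb to that saddle point comes out as a barrier of 23.1 kcal/mol at B3LYP-D3(BJ)/def2-SVP in the gas phase, in electronic energy, above the minimum at the reactant end of the path. The same climb is computed as a barrier of 27.2 kcal/mol at ωB97M-V/def2-TZVP//B3LYP-D3(BJ)/def2-SVP in the gas phase, in electronic energy, above the minimum at the reactant end of the path.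

And do C2-C3 and O6-C5 change together or one after the other? Along the path C2-C3 and O6-C5 change together. C2-C3 reaches half of its change at 48% of the stretch of the path in which the bonds change, and O6-C5 reaches half of its change at 51% of that stretch. The path has a single stage.

Now C2 and C3 again, and O6 and C5, on the product side of the saddle point. At 51% of the stretch of the path in which the bonds change, the electronic energy at B3LYP-D3(BJ)/def2-SVP in the gas phase is 21.3 kcal/mol above the minimum at the reactant end of the path, with C2-C3 at 1.96 Å (bond order 0.55), O6-C5 at 1.78 Å (0.47). The path goes on beyond the point at 51% of that stretch: the energy there is still 50.1 kcal/mol above the minimum at the product end of the path. The calculation gives a reaction energy of -28.8 kcal/mol at B3LYP-D3(BJ)/def2-SVP in the gas phase, in electronic energy, between the minima at the two ends of the path.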